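`CO[c:5]1[cH:4][cH:6]o[cH:7]1.CC[CH:1]=[O:3]`

Let us start with the ring in which the bonds change: at the saddle point the reacting atoms form a ring of six, C1, O3, C6, C4, C5 and C7, and the approach is endo. We draw the two molecules side by side, the furan `CO[c:5]1[cH:4][cH:6]o[cH:7]1` and the aldehyde `CC[CH:1]=[O:3]`. The methoxy group stands on C5. C6 and C7 are the two carbons next to the furan oxygen. C1 is the carbonyl carbon, bearing the ethyl group, and O3 is its oxygen.

Now we read the changes off the drawing. C7-C1 forms, and C6-O3 forms. C7-C5 drops to a single bond, C4-C6 drops to a single bond, and C1-O3 drops to a single bond. C5-C4 rises to a double bond. What we end with is the bicycle `CC[C@H:1]1[C@@H:7]2O[C@@H:6]([CH:4]=[C:5]2OC)[O:3]1`, in which the old furan oxygen bridges C6 and C7.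

The saddle point and the minima on both sides were optimised at B3LYP-D3(BJ)/def2-SVP in the gas phase; every other level we look at is a single point on those geometries. We fix our convention: unless something else is named, an energy here is an electronic energy at B3LYP-D3(BJ)/def2-SVP in the gas phase, and a barrier is counted from the separated molecules.

Here are the open questions on the board. How high is the barrier for this step? What does the number do when we keep the method and exchange the basis set? What does it do when we keep the basis set and exchange the method?

We take the shifts before the barriers themselves. With the other basis set, going from B3LYP-D3(BJ)/def2-SVP to B3LYP-D3(BJ)/6-31G(d)//B3LYP-D3(BJ)/def2-SVP, in electronic energy in the gas phase, lowers the barrier, counted from the separated molecules, by 1.4 kcal/mol. With the other method, going from B3LYP-D3(BJ)/def2-SVP to ωB97X-D/def2-SVP//B3LYP-D3(BJ)/def2-SVP, in electronic energy in the gas phase, moves the barrier, counted from the separated molecules, by 1.0 kcal/mol, which counts as about the same.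

Now the heights, in the same order of levels. At the geometry's own level the calculation finds a 19.2 kcal/mol barrier in electronic energy above the separated molecules at B3LYP-D3(BJ)/def2-SVP in the gas phase. Next on the board we write a 17.8 kcal/mol barrier in electronic energy above the separated molecules at B3LYP-D3(BJ)/6-31G(d)//B3LYP-D3(BJ)/def2-SVP in the gas phase. The third entry for this saddle point is a 20.2 kcal/mol barrier in electronic energy above the separated molecules at ωB97X-D/def2-SVP//B3LYP-D3(BJ)/def2-SVP in the gas phase.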